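`C1COC([C:9](/[CH:3]=[CH:7]\[CH3:5])=[O:2])O1`

Which groups sit on the reacting atoms? C5 is a methyl carbon on C7, O2 is the carbonyl oxygen on C9, and C3 and C7 are the two alkene carbons between C9 and C5, each bearing one hydrogen. From C5 to O2 the chain runs over C7, C3 and C9, five heavy atoms in all. The reaction as drawn is `C1COC([C:9](/[CH:3]=[CH:7]\[CH3:5])=[O:2])O1>>C1COC(/[C:9](=[CH:3]/[CH:7]=[CH2:5])[OH:2])O1`.

The step drawn here, read from left to right, is a [1,5] sigmatropic shift of hydrogen from a methyl group, cis to the carbonyl group, to the oxygen of an enone or enal, giving a dienol.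

What does the reactant `[CH3:5]/[CH:7]=[CH:3]\[C:9](=[O:2])C1OCCO1` carry beyond that chain? C9 bears a ring carbon as its third substituent. That ring carbon is bonded to two oxygen atoms. Its ring has five members, two oxygens and three carbons.

Which bonds change? The H5-C5 bond breaks and the H5-O2 bond forms. Along the chain, C9-O2 drops to a single bond, C3-C9 rises to a double bond, C7-C3 drops to a single bond, and C5-C7 rises to a double bond.

What is new in the product `[CH2:5]=[CH:7]/[CH:3]=[C:9](\[OH:2])C1OCCO1`? O2 bears the former H5 as a hydroxyl group, and C5 is a methylene end.

Gas phase, electronic energies, barriers from the reactant at its lowest located minimum; the geometries come from B3LYP-D3(BJ)/def2-SVP. From B3LYP-D3(BJ)/def2-SVP to B3LYP-D3(BJ)/def2-TZVP this step's barrier goes from 27.2 kcal/mol to 28.3 kcal/mol: by +1.1 kcal/mol. In its class 225 steps are computed alike, median move +1.1 kcal/mol; eight of ten of those steps lie between +0.7 kcal/mol and +1.7 kcal/mol: this step lies inside that span. For a next step of this class computed alike, add the class's median to its barrier at B3LYP-D3(BJ)/def2-SVP and allow 0.6 kcal/mol either way for the barrier at B3LYP-D3(BJ)/def2-TZVP: it held in eight of ten or more of these steps. With no median added, this step's two barriers, 27.2 kcal/mol and 28.3 kcal/mol, are 1.1 kcal/mol apart; once the median is added the distance is 0.0 kcal/mol (the sum: 28.3 kcal/mol): within the allowance. None of the 225 steps counted is this step.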